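`F[C:2][F:1].CC[C:3]#[C:7]Cl`

Let us start with what you can read off the drawing. C2 carries two fluorines, one of them labelled F1, and it has no other substituent. C3 carries an ethyl group. C7 carries a chlorine. C3 and C7 are joined to each other by a triple bond, so each of these two carbons has just one group of its own.

Here is the step as drawn: `F[C:2][F:1].CC[C:3]#[C:7]Cl>>CC[C:3]1=[C:7](Cl)[C@@:2]1(F)[F:1]`.

The step drawn here, read from left to right, is an addition of a singlet carbene to an alkyne (a cyclopropene forms).

Now count what has to happen. Two bonds form, C2-C3 and C2-C7. The drawn product holds a three-membered ring, and the ethyl group and the chlorine stay where they were.

From the structures alone, what would you expect? The forecaster reasoned that the two fluorines would stabilise the carbene by donating into its empty orbital. It expected the alkyne to be a poorer pi donor than an alkene, and it guessed a barrier somewhat above what an alkene would show. The forecaster reasoned that the chlorine on C7 would push electron density toward C3 and that the electrophilic carbene would engage C3 first. It expected C2-C3 to shorten ahead of C2-C7. The forecaster argued that a strongly exothermic ring formation should have an early transition state. It expected one stage with a single saddle.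

So much for the reasoning from the drawing; now you can walk along the path. Bond orders are Wiberg bond orders in the IAO basis. As for the energies, unless something else is named, an energy here is an electronic energy at B3LYP-D3(BJ)/def2-SVP in the gas phase, and a barrier is counted from the complex of the two partners.

Keep your eye on the two contacts that C2 makes, with C3 and with C7. 3% into the stretch of the path in which the bonds change, the electronic energy at B3LYP-D3(BJ)/def2-SVP in the gas phase stands at 2.9 kcal/mol above the complex of the two partners; C2-C3 is 2.75 Å long (bond order 0.07), C2-C7 is 2.55 Å long (0.08).

Where does the transition state lie? The transition state lies at 31% of the stretch of the path in which the bonds change. The blind forecast that the transition state would be early holds: the two forming bonds have made 31% of their change in bond order at the transition state, on average: by that measure (under 40% early, over 60% late) it is early; where it lies on the way, in per cent of the stretch, is another measure.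

How high is the transition state? The calculation gives a barrier in electronic energy above the complex of the two partners at ωB97M-V/def2-TZVP//B3LYP-D3(BJ)/def2-SVP in the gas phase that comes to 11.4 kcal/mol. Beside it stands a barrier in electronic energy above the complex of the two partners at B3LYP-D3(BJ)/def2-SVP in the gas phase that comes to 7.2 kcal/mol. The blind forecast of 14.0 kcal/mol for the barrier in electronic energy above the complex of the two partners at B3LYP-D3(BJ)/def2-SVP in the gas phase came out 6.8 kcal/mol too high.

Do C2-C3 and C2-C7 change together or one after the other? C2-C3 reaches half of its change at 48% of the stretch of the path in which the bonds change, and C2-C7 reaches half of its change at 40% of that stretch. The blind forecast that C2-C3 would change before C2-C7 along the path is one that the numbers lean against: they put C2-C7 ahead, though not by enough on every measure for a firm call.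

How many stages does the path have? The forecast that the path would run in one stage holds: the path runs in one stage.

Now go past the transition state and look at C2-C3 and C2-C7 once more. 75% into the stretch of the path in which the bonds change, the electronic energy at B3LYP-D3(BJ)/def2-SVP in the gas phase stands at 14.6 kcal/mol below the complex of the two partners; C2-C3 is 2.03 Å long (bond order 0.62), C2-C7 is 1.42 Å long (1.06). At 75% of that stretch the path is not yet at its end: the energy there lies 41.3 kcal/mol above the minimum at the product end of the path. The calculation finds a reaction energy in electronic energy between the minima at the two ends of the path at B3LYP-D3(BJ)/def2-SVP in the gas phase that comes to -55.9 kcal/mol.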